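`C1CCC([C:9]2=[CH:7][CH2:1]O[CH2:6]2)C1`

H6-H1 has to be made, and H6-C6 and C1-H1 have to be broken: those are the three bonds to find in `C1CCC([C:9]2=[CH:7][CH2:1]O[CH2:6]2)C1>>C1CCC([c:9]2[cH:7][cH:1]o[cH:6]2)C1.[H][H]`. As drawn, from left to right, this step is a loss of dihydrogen from a five-membered ring (a 1,4-elimination across the ring).

What is the reactant? It is `[CH:7]1=[C:9](C2CCCC2)[CH2:6]O[CH2:1]1`, a dihydrofuran with a cyclopentyl group on one ring carbon. Walk round the ring with me: C9, C7, C1, the ring oxygen, C6, and back to C9. That makes five ring atoms, four carbons and one oxygen, and the one double bond of the ring is C9-C7.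

What sits at the reacting atoms? C1 is a methylene carbon between C7 and the ring oxygen, and it carries H1 and a second hydrogen. C6 is a methylene carbon between C9 and the ring oxygen, and it carries H6 and a second hydrogen. So the two hydrogens that leave stand on the two carbons bound to the oxygen, one on each side of it. C7 bears one hydrogen. C9 bears none; the cyclopentyl group sits there.

What happens to the bonds of the ring? C9-C7 drops to a single bond, while C6-C9 rises to a double bond and C7-C1 rises to a double bond. H6 and H1 leave as dihydrogen, `[H][H]`. The product is `[cH:1]1[cH:7][c:9](C2CCCC2)[cH:6]o1`, a furan: what is new in it are the two ring double bonds, and C1 and C6 now bear one hydrogen each.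

Barriers from the reactant at its lowest located minimum, in electronic energy, in the gas phase, on geometries optimised at B3LYP-D3(BJ)/def2-SVP. 51.5 kcal/mol at B3LYP-D3(BJ)/def2-SVP, 53.2 kcal/mol at B3LYP-D3(BJ)/def2-TZVP: this step's barrier moves by +1.7 kcal/mol between the two. That move has a median of +0.9 kcal/mol in its class (149 steps computed alike) and runs from +0.3 kcal/mol to +1.7 kcal/mol in eight of ten: this step lies at the upper edge of that span. Add the class's median to a barrier at B3LYP-D3(BJ)/def2-SVP: in eight of ten or more of these steps the sum lay within 0.8 kcal/mol of the barrier at B3LYP-D3(BJ)/def2-TZVP; on a next step of the class allow for as much. This step's own sum, 52.4 kcal/mol, misses its barrier at B3LYP-D3(BJ)/def2-TZVP by 0.8 kcal/mol: within the allowance.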